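Which groups sit on or next to the reacting atoms of `CC(=O)c1cccc([C:5]#[N+:2][S-:7])c1.Br[C:3]#[CH:9]>>CC(=O)c1cccc(-[c:5]2[n:2][s:7][cH:9][c:3]2Br)c1`? In the nitrile sulfide, C5 carries a benzene ring, and that ring holds an acetyl group meta to the carbon joined to C5. C5 has a triple bond to N2, and N2 is bonded to S7. As drawn, N2 carries the formal positive charge and S7 the formal negative charge. In the alkyne, C3 carries a bromine atom and C9 a hydrogen atom, and these two carbons share a triple bond.

The step drawn here, read from left to right, is a 1,3-dipolar cycloaddition of a nitrile sulfide to an alkyne.

Which atoms take part? The chain C5, N2, S7 has carbon at one end and sulfur at the other, and the alkyne offers C3 and C9. The acetyl group lies outside this set of atoms, and it is drawn the same on both sides of the arrow.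

Which bonds are new? C5-C3 forms, joining the nitrile carbon to the carbon that bears bromine. S7-C9 forms, joining sulfur to the carbon that bears hydrogen. No bond breaks in the drawing.

What becomes of the two triple bonds? C5-N2 and C3-C9 remain between the same atoms, and each stands in the product as a ring bond, no longer triple.

What is new in the product? It holds a five-membered ring with nitrogen and sulfur side by side. The formal charges are gone, and the bromine on C3 stands next to the carbon that bears the benzene ring.

Geometries from B3LYP-D3(BJ)/def2-SVP; on them electronic energies in the gas phase, barriers from the separated molecules.

This step's barrier reads 15.6 kcal/mol at B3LYP/def2-SVP and 6.9 kcal/mol at B3LYP-D3(BJ)/def2-SVP, a move by -8.7 kcal/mol.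

The class's own record, 298 steps computed alike: a median move of -8.1 kcal/mol, eight of ten from -10.0 kcal/mol to -6.1 kcal/mol: this step lies inside that span.

For a next step of this class computed alike: add the class's median to the barrier at B3LYP/def2-SVP and allow for 2.0 kcal/mol: so near the sum came to the barrier at B3LYP-D3(BJ)/def2-SVP in eight of ten or more of these steps.

For this step too the sum came within the allowance: 7.5 kcal/mol, 0.6 kcal/mol from its barrier at B3LYP-D3(BJ)/def2-SVP.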